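Take the step in front of you: `C[C@@H:6]([CH2:7][CH:3]=[CH2:1])[C:9](F)=[CH2:2]>>C/[CH:6]=[C:9](\F)[CH2:2][CH2:1][CH:3]=[CH2:7]`. Start with the groups on the reacting atoms. C6 carries a methyl group and one hydrogen, and you can see that it is a stereocentre in the reactant. Next to it stands C9, which carries the fluorine and is double-bonded to the methylene end C2. On its other side C6 is joined to the methylene C7, and C7 is joined to C3, which is double-bonded to the methylene end C1. Trace that chain and you have six carbons in a row: C1, C3, C7, C6, C9, C2, with a double bond at each end. C1 and C2 bear nothing but hydrogens.

As drawn, from left to right, this step is a Cope rearrangement.

Now compare the two drawings. C1-C2 forms and C7-C6 breaks. C3-C7 rises to a double bond, and C6-C9 rises to a double bond. C1-C3 drops to a single bond, and C9-C2 drops to a single bond. You will notice that the fluorine stays on C9 and the methyl group stays on C6, so these two groups end up on the same double bond in the product, while C1 and C2 become neighbouring methylene carbons.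

You need two conventions for what comes next. The level is B3LYP-D3(BJ)/def2-SVP in the gas phase, the energies are given in electronic energy and a barrier is counted from the minimum at the reactant end of the path, unless something else is named. Likewise, by bond order is meant the Wiberg bond order in the IAO basis, by charge the IAO charge.

Follow the path from the reactant end, and keep your eye on C1-C2 and C7-C6. 24% into the stretch of the path in which the bonds change, the electronic energy at B3LYP-D3(BJ)/def2-SVP in the gas phase stands at 22.4 kcal/mol above the minimum at the reactant end of the path; C1-C2 is 2.33 Å long (bond order 0.16), C7-C6 is 1.78 Å long (0.81).

At the transition state the reacting atoms C1, C3, C7, C6, C9 and C2 form a ring of six atoms, and that ring is a chair. Where on the path does this transition state lie? The transition state comes at 50% of the stretch of the path in which the bonds change. And how does it rate as early or late? Early or late is judged here by the bond orders: on average the two forming and breaking bonds have come 49% of their way at the transition state (early under 40%, late over 60%), which makes it central; the place on the way, in per cent of the stretch, is a second measure. How high does it stand? The climb comes out as a 32.0 kcal/mol barrier above the minimum at the reactant end of the path, in electronic energy at B3LYP-D3(BJ)/def2-SVP in the gas phase. Beside it stands a 38.0 kcal/mol barrier above the minimum at the reactant end of the path, in electronic energy at ωB97M-V/def2-TZVP//B3LYP-D3(BJ)/def2-SVP in the gas phase. The path has a single stage.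

Beyond the transition state, look again at C1-C2 and C7-C6. 96% into the stretch of the path in which the bonds change, the electronic energy at B3LYP-D3(BJ)/def2-SVP in the gas phase stands at 11.3 kcal/mol above the minimum at the reactant end of the path; C1-C2 is 1.60 Å long (bond order 0.93), C7-C6 is 2.51 Å long (0.07). The point at 96% of that stretch is not the path's end: its energy stands 13.4 kcal/mol above the minimum at the product end of the path. The calculation gives a -2.1 kcal/mol reaction energy between the minima at the two ends of the path, in electronic energy at B3LYP-D3(BJ)/def2-SVP in the gas phase.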